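Bonds to make and break, labels as drawn here: `O=C1CC[N+:7](=[CH2:2])[N-:5]1.c1ccc(C[C:6]#[CH:9])nc1>>O=C1CC[N:7]2[CH2:2][C:6](Cc3ccccn3)=[CH:9][N:5]12`. The step drawn here, read from left to right, is a 1,3-dipolar cycloaddition of an azomethine imine to an alkyne.

C2-C6 and N5-C9 are the two new bonds: the methylene end C2 joins the substituted alkyne carbon C6, and N5 joins the terminal alkyne carbon C9. The drawing marks no bond as lost outright; C2-N7 drops to a single bond, and C6-C9 goes from triple to double.

Left side, the azomethine imine first: `[CH2:2]=[N+:7]1CCC(=O)[N-:5]1` is a five-membered ring made of a carbonyl carbon, two methylene carbons and two adjacent nitrogens. N7 is the ring nitrogen with the formal plus charge, and it carries C2 outside the ring through a double bond. N5 has the formal minus charge; its ring neighbours are N7 and the carbonyl carbon.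

The alkyne `[CH:9]#[C:6]Cc1ccccn1` is terminal: C9 bears one hydrogen, and C6 bears a methylene group that links it to a pyridine ring, at the ring carbon next to the pyridine nitrogen.

Right side, `O=C1CC[N:7]2[CH2:2][C:6](Cc3ccccn3)=[CH:9][N:5]12` is a neutral bicyclic molecule: two five-membered rings sharing a nitrogen-nitrogen bond. The new ring runs through N7, C2, C6, C9 and N5. C2 is now a methylene carbon between N7 and C6. C6 and C9 are the two ends of the ring's double bond, C6 with the pyridine-bearing methylene group and C9 with its hydrogen. N5 is bonded to N7, the carbonyl carbon and C9, and neither nitrogen has a formal charge.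

Reaction energies are differences between the separate, relaxed molecules of the two sides; the comparison is of electronic energies in the gas phase; both levels are run on one set of geometries, from B3LYP-D3(BJ)/def2-SVP. This step's reaction energy is -61.5 kcal/mol at B3LYP-D3(BJ)/def2-SVP and -52.0 kcal/mol at B3LYP-D3(BJ)/def2-TZVP: the reaction energy shifts by +9.5 kcal/mol. Over 448 counted steps of this class, the shift has its median at +9.2 kcal/mol; +8.2 kcal/mol to +10.2 kcal/mol holds eight of ten; this step is among those counted and lies inside that span. For a further step of this class, its reaction energy at B3LYP-D3(BJ)/def2-SVP plus 9.2 kcal/mol stands for the one at B3LYP-D3(BJ)/def2-TZVP; 1.0 kcal/mol is the margin (how far that span reaches from its median); the margin tells how well the one level can stand in for the other in this class, not how accurate either is. Worked on this step, -61.5 kcal/mol plus 9.2 kcal/mol makes -52.3 kcal/mol; at B3LYP-D3(BJ)/def2-TZVP the calculation gives -52.0 kcal/mol, a gap of 0.3 kcal/mol, inside the margin; if the 9.2 kcal/mol is left out, the gap comes to 9.5 kcal/mol.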